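I start where the forecaster started. The forecaster thought of a cycloaddition that would close a four-membered ring onto the three-membered one. I check that against the drawing. One molecule, `O=[C:4]=[CH:6]F`, is a chain: oxygen, then C4, then C6, and C6 bears the fluorine. The other, `[CH:3]1=[CH:8]C1`, is a ring of three carbons with a double bond. C4 and C6 must bond to C8 and C3. C6-C3 forms. C4-C8 forms. The product `O=[C:4]1[C@H:6](F)[C@H:3]2C[C@@H:8]12` carries a carbonyl at C4 and the fluorine at C6. Good, that is settled.

Now the forecaster's reasoning, kept short. The forecaster reasoned that the two new bonds would not develop evenly. It thought that C4 would be the electrophilic centre and that the alkene would attack there. C4-C8 was therefore expected to be the closer contact at the saddle point. C6-C3 was expected to stay much longer and to close only once the barrier is passed. The forecaster argued that the fluorine would sharpen the electrophilic character of C4 and that this should ease the climb. It thought that the three-membered alkene would be a reactive partner with a weak double bond. The forecaster reasoned that the addition should release much energy, so the transition state should lie toward the reactants. From the complex of the two molecules it expected a barrier below what an ordinary alkene would need.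

I leave that there and go on to the calculation. Names come next: partner A is `O=[C:4]=[CH:6]F`, which bears C4 and C6, and partner B is `[CH:3]1=[CH:8]C1`, which bears C3 and C8.

What does the saddle point look like? I take the fluorine end. The optimised structure has a C6-C3 distance of 2.64 Å at the transition state. The forecast of 2.70 Å for C6-C3 came out 0.06 Å too long, which counts as a hit. For scale I note the end of the path, where the calculation finds a C6-C3 distance of 1.53 Å at the product end of the path.

Next the carbonyl end. Here the saddle point shows a C4-C8 distance of 1.97 Å at the transition state. On this length, the forecast of 2.12 Å for C4-C8 came out 0.15 Å too long, which counts as a hit. This bond ends as a C4-C8 distance of 1.50 Å at the product end of the path.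

Which motion carries the system over the top? The structure has a single imaginary frequency of 387i cm-1. Within that mode, of the stretching of the two forming bonds in the imaginary mode, C4-C8 makes up 97%.

Lengths are one measure. I also want the electron count in each contact. A convention is needed: the charges are IAO charges and the bond orders are of Wiberg's kind, in the IAO basis, at B3LYP-D3(BJ)/def2-SVP. With that fixed, the bond order of C6-C3 at the transition state, 0.17, is smaller than that of C4-C8, 0.37. The old double bonds come next. I find a bond order of 1.47 for C6-C4 at the transition state and a bond order of 1.47 for C8-C3. As for the sequence, along the path C4-C8 changes before C6-C3. And the shape of the path: along the path the bonds change in one stage.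

Does charge move between the molecules? I look at the frontier orbitals before the charges. The gap from the HOMO of partner B to the LUMO of partner A at B3LYP-D3(BJ)/def2-SVP, 4.7 eV, is smaller than the gap from the HOMO of partner A to the LUMO of partner B at B3LYP-D3(BJ)/def2-SVP, 6.7 eV. At the saddle point, partner A has taken up 0.15 e of charge at the transition state.

Now energies, and they need their convention too: the level is ωB97M-V/def2-TZVP//B3LYP-D3(BJ)/def2-SVP in the gas phase and the energies are given in electronic energy, unless something else is named; a barrier is counted from the complex of the two partners. What does bending each molecule into its saddle-point form cost? The electronic distortion energy of partner A at B3LYP-D3(BJ)/def2-SVP in the gas phase, 14.7 kcal/mol, is larger than that of partner B, 5.0 kcal/mol. Against that stands an electronic interaction energy of -15.1 kcal/mol between the two distorted partners at the transition state at B3LYP-D3(BJ)/def2-SVP in the gas phase. Counted from the free molecules, the climb comes out as a barrier of 4.7 kcal/mol in electronic energy above the separated molecules at B3LYP-D3(BJ)/def2-SVP in the gas phase. Across the whole path I get a reaction energy of -64.7 kcal/mol in electronic energy between the minima at the two ends of the path at ωB97M-V/def2-TZVP//B3LYP-D3(BJ)/def2-SVP in the gas phase. From the complex, the computed result is a barrier of 11.7 kcal/mol in electronic energy above the complex of the two partners at ωB97M-V/def2-TZVP//B3LYP-D3(BJ)/def2-SVP in the gas phase. The blind forecast of 14.0 kcal/mol for the barrier in electronic energy above the complex of the two partners at ωB97M-V/def2-TZVP//B3LYP-D3(BJ)/def2-SVP in the gas phase came out 2.3 kcal/mol too high.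

One question is left: where on the path does the saddle point stand? I go bond by bond. C6-C3 has covered 17% of the way to its product bond order at the transition state. C4-C8 has covered 36% of the way to its product bond order. On average the two forming bonds stand at 27% of their change in bond order. Now the position: the blind forecast that the transition state would be early holds: the transition state is early.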